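Read the groups off the reaction as drawn, `COC/[N:8]=[C:6](C)/[CH:2]=[C:9](/C)[O:4][C:1](C)=O>>COC[N:8](/[C:6](C)=[CH:2]\[C:9](C)=[O:4])[C:1](C)=O`: on the left an acetyl group, with C1 as its carbonyl carbon, sits on O4, and a methoxymethyl group sits on N8. As drawn, from left to right, this step is a 1,5-shift of an acyl group from oxygen to nitrogen.

What is the reactant, then? Follow the chain from N8 to O4. N8 is double-bonded to C6; C6 carries a methyl group and is singly bonded to C2, a carbon with one hydrogen; C2 is double-bonded to C9. C9 carries a methyl group and O4, the oxygen that links the chain to the acetyl group, and you can call this end an enol acetate.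

And the product? Here N8 has three carbon neighbours: the methylene carbon of the methoxymethyl group, C6 and C1. O4 is the carbonyl oxygen of a ketone at C9.

Which bonds are new, and which are gone? N8-C1 forms and O4-C1 breaks: C1 passes from O4 to N8, taking its methyl group and its carbonyl oxygen along. What happens along the chain between them? N8-C6 drops to a single bond, C6-C2 rises to a double bond, C2-C9 drops to a single bond and C9-O4 rises to a double bond.

Both levels are run on one set of geometries, from B3LYP-D3(BJ)/def2-SVP; by reaction energy is meant the difference between the reactant and the product, each at its lowest located minimum; all energies are electronic energies in the gas phase. The reaction energy of this step is -14.1 kcal/mol at B3LYP-D3(BJ)/def2-SVP, -12.8 kcal/mol at B3LYP-D3(BJ)/def2-TZVP: a shift of +1.3 kcal/mol. In this class, with 156 steps counted, the shift has its median at +1.5 kcal/mol; +0.6 kcal/mol to +2.4 kcal/mol holds eight of ten; this step, one of those counted, lies inside that span. As to a further step of the class, the estimate of the reaction energy at B3LYP-D3(BJ)/def2-TZVP is the value at B3LYP-D3(BJ)/def2-SVP plus 1.5 kcal/mol; 0.9 kcal/mol is the margin (how far that span reaches from its median); what the margin covers is the shift's spread among the counted steps, not the error of either level. On this step: -14.1 kcal/mol plus 1.5 kcal/mol gives -12.6 kcal/mol, against -12.8 kcal/mol at B3LYP-D3(BJ)/def2-TZVP, 0.2 kcal/mol away, inside the margin.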